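The question: for the step `c1(-c2n(Cc3ccc(cc3)OC)c3[c:3]([cH:7][c:1](cc3)N)c(=O)c2-c2ccc(cc2)C)ccc(cc1)C.[CH3:8]>>c1c(ccc(C)c1)-c1c([c:3]2c(C=C[C:1](N)[C@@H:7]2[CH3:8])n(c1-c1ccc(cc1)C)Cc1ccc(OC)cc1)=O`, how high is the barrier and how long is C7-C8 in the transition state?

The forecaster saw the structures and the bonds that change, and it saw none of the calculated numbers. The change drawn is an addition of a small carbon radical to a ring carbon of a six-membered aromatic ring. As drawn, the new bond joins the methyl carbon to C7, the ring carbon between C1, which bears the amino group, and the ring-fusion carbon C3. In the product C7 bears a hydrogen and the methyl group.

The forecaster reasoned that C7 would turn from planar to tetrahedral and that the ring would lose its aromatic stabilisation, the main electronic cost. It expected the unpaired electron to land mainly on C1, on C3 and on the carbon para to C7. It thought that the amino lone pair would stabilise the spin at C1 and that the carbonyl group would delocalise the spin further. These effects should lower the electronic barrier somewhat compared with plain benzene. The forecaster judged that the amino group and the carbonyl oxygen would hinder the approach to C7 only mildly. It reasoned that joining two molecules into one would cost translational and rotational entropy on top of the electronic barrier. It inferred its figure for the barrier from these two parts. The forecaster judged the step exothermic in electronic terms and the radical reactive, so it expected an early transition state with a long C7-C8 bond. It thought the stabilising substituents might lengthen that bond very slightly.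

As for the calculation, barriers start from the separated molecules, in gas-phase free energy (low modes after Grimme, 298 K, 1 atm). The neural network potential OrbMol v2 produced both geometries and energies.

The step has a barrier of 15.5 kcal/mol. The blind guess of 15.0 kcal/mol for the barrier came out 0.5 kcal/mol too low. The barrier is that of a single initial conformer.

The same step carries a reaction energy of -12.5 kcal/mol between the separate, relaxed molecules of the two sides.

The ring bonds around C7 measure C7-C1 at 1.38 Å at the reactant end of the path and C3-C7 at 1.40 Å at the reactant end of the path. Next come C7-C1 at 1.40 Å at the transition state and C3-C7 at 1.41 Å at the saddle point. Then the calculation returns C7-C1 at 1.50 Å at the product end, C3-C7 at 1.50 Å at the end of the path and C7-C8 at 1.55 Å at the end of the path. The new bond appears with C7-C8 at 2.26 Å in the transition state. The forecast of 2.31 Å for C7-C8 ended up 0.05 Å too long. The potential aims to copy ωB97M-V with def2-TZVPD. To match DFT on like steps, the energy of the separated reactants was raised by four tenths of a kcal/mol.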